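The reaction `Clc1ccccc1[C:2]([CH:5]=[C:3]=[O:6])=[O:4].CO[C:8]#[CH:1]>>CO[c:8]1[o:4][c:2](-c2ccccc2Cl)[cH:5][c:3](=[O:6])[cH:1]1` has to make two new bonds, O4-C8 and C3-C1, and neither partner loses an atom on the way. These bonds join the two ends of a four-atom chain to the two carbons of a triple bond. The chain belongs to the ketene partner: O4 is the ketone oxygen on C2, C2 carries the chlorophenyl group and is joined to C5, C5 bears a hydrogen, and C3 is the central carbon of the ketene, with O6 as its oxygen. In the alkyne, C8 carries the methoxy group and C1 carries a hydrogen. O4 is joined to the methoxy-bearing carbon C8, and the ketene carbon C3 is joined to the hydrogen-bearing carbon C1.

The product as drawn contains a six-membered ring of one oxygen and five carbons. Read round the ring, the atoms are O4, C2, C5, C3, C1 and C8, and C8 closes back onto O4. Four of these atoms come from the ketene partner and two from the alkyne. The bonding inside the chain has to shift as well. O4-C2 drops to a single bond. C2-C5 rises to a double bond. C5-C3 drops to a single bond. C8-C1 drops from a triple to a double bond. O6 stays outside the ring as the oxygen of a carbonyl group on C3. What the drawn structures do not give is the height of the barrier of this one step.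

Each number in a solvent rests on single points at the gas-phase geometries, in electronic energy at B3LYP-D3(BJ)/def2-SVP, and is set against the gas phase; the barrier is counted from the complex of the two partners; up to 0.5 kcal/mol counts as about the same. For the saddle point of this step the calculation finds a barrier of 11.4 kcal/mol in the gas phase. With the conductor-like model, acetonitrile raises the barrier by 0.1 kcal/mol; toluene raises it by 0.1 kcal/mol: both count as about the same as in the gas phase. With SMD, acetonitrile leaves the barrier unchanged to the tenth of a kcal/mol; toluene lowers it by 0.4 kcal/mol: both count as about the same as in the gas phase. The conductor-like model and SMD lie within 0.5 kcal/mol of each other in the barrier, for each solvent. Charges are IAO charges. The labelled atoms are, as drawn, the ketone oxygen O4 and its carbon C2, the ketene atoms C5, C3 and O6, and the alkyne carbons C8 and C1; at them O4-C8 and C3-C1 form, O4-C2 and C5-C3 drop to a single bond, C2-C5 rises to a double bond, C8-C1 drops to a double bond, and O6-C3 is drawn double on both sides. Signs aside, the labelled atoms bear about as much charge at the transition state as at the reactant end of the path. In every 100 steps computed alike whose labelled atoms bear about as much charge, signs aside, at the transition state, acetonitrile in the conductor-like model lowers the barrier in 46, raises it in 18 and leaves it about the same in 36: this step belongs to the 36 with about the same barrier; in SMD acetonitrile leaves this step's barrier about the same.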